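`COC(=O)[C@@:1]12C[C@@](C)(Cl)[C@@H:4]([CH:8]=[CH:7]1)[O:2][C:3]2=O`

How high is the barrier of the step drawn below, how long are C1-C3 and C4-O2 at its transition state, and where on the path does that transition state lie?

The forecaster could see the structures and the bonds that change, but it could see no number of the calculation. The reaction as drawn is `COC(=O)[C@@:1]12C[C@@](C)(Cl)[C@@H:4]([CH:8]=[CH:7]1)[O:2][C:3]2=O>>COC(=O)[C:1]1=[CH:7][CH:8]=[CH:4][C@](C)(Cl)C1.O=[C:3]=[O:2]`. As drawn, from left to right, this step is a retro-Diels-Alder loss of carbon dioxide from the bicyclic adduct of a 2-pyrone and an alkene.

The reactant is a bicycle with C1 and C4 as its bridgeheads. Three bridges of two atoms each join them: C7 and C8, then O2 and C3, then the methylene carbon and the carbon that bears the methyl group and the chlorine. The bridge through C7 and C8 holds a double bond, and the bridge through O2 and C3 is a lactone whose C3 carries the carbonyl oxygen. C1 also bears the methyl ester group. As drawn, C1-C3 and C4-O2 break, so the lactone bridge leaves as carbon dioxide. C1-C7 and C8-C4 each rise to a double bond, C7-C8 drops to a single bond, and O2-C3 rises to a double bond. The product keeps a six-membered ring that holds a conjugated diene.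

The forecaster reasoned that the two breaking bonds would stretch unevenly. The forecaster argued that the ester group on C1 should stabilise developing electron deficiency or radical character at that carbon, but was mistaken about electron deficiency, which an electron-withdrawing ester destabilises. The forecaster also held that breaking C1-C3 should leave C3 with carboxylate-like character shared between its two oxygens, which is probably mistaken, since that character would come from breaking C4-O2 instead. The forecaster expected C1-C3 to be stretched the further of the two at the transition state. C4-O2 should stay shorter, anchored in the forecaster's view by the allylic position C4 and the partly negative oxygen, though that reason is probably mistaken, since an allylic carbon and an oxygen that can carry negative charge usually make such a bond easier to break. For the energy, the forecaster expected a strong drive toward products from the diene conjugated with the ester and from the release of carbon dioxide. The forecaster reasoned that two sigma bonds lengthening simultaneously would still cost energy. The forecaster judged the transition state central, roughly midway between reactant and product.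

Now to the calculation, bond by bond. The saddle point is a true one, with a single imaginary frequency of 523i cm-1. The optimised structures have C1-C3 measuring 1.54 Å at the reactant end of the path and C1-C3 measuring 1.82 Å at the transition state. The forecast of 2.30 Å for C1-C3 was 0.48 Å too long. The carbon-oxygen bond has C4-O2 measuring 1.45 Å at the reactant end of the path and C4-O2 measuring 2.14 Å at the transition state. The forecast of 1.95 Å for C4-O2 was 0.19 Å too short.

Next comes the electronic picture of the same point. For this part, by bond order is meant the Wiberg bond order in the IAO basis, by charge the IAO charge, at B3LYP-D3(BJ)/def2-SVP. The bond order of C1-C3 at the transition state, 0.56, is larger than that of C4-O2, 0.28. The remaining bonds of the ring and of the leaving group stand at a C1-C7 bond order of 1.22 at the transition state, a C8-C4 bond order of 1.39 and an O2-C3 bond order of 1.50, beside a C7-C8 bond order of 1.49. C1-C3 stands at 38% of its change in bond order, and C4-O2 stands at 69% of its change in bond order. Along the path C4-O2 changes before C1-C3. The motion at the saddle point has its own division: of the stretching of the two breaking bonds in the imaginary mode, C1-C3 makes up 67%. On average the two breaking bonds stand at 53% of their change in bond order at the transition state, and the structure has a synchronicity of 0.72 at the transition state. Along the path the bonds change in one stage. The blind forecast that the transition state would be central holds: the saddle point is central.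

That leaves the energies. Here barriers are counted from the reactant at its lowest located minimum; unless something else is named they are given in electronic energy, in the gas phase, at ωB97X-D/def2-SVP//B3LYP-D3(BJ)/def2-SVP. Between the two ends of the step the calculation has a reaction energy in electronic energy between the separate, relaxed molecules of the two sides at ωB97X-D/def2-SVP//B3LYP-D3(BJ)/def2-SVP in the gas phase that comes to -6.7 kcal/mol. On the medium, going from the gas phase to a conductor-like polarizable continuum model of acetonitrile at B3LYP-D3(BJ)/def2-SVP, in electronic energy, lowers the barrier, counted from the reactant at its lowest located minimum, by 1.5 kcal/mol. For the other solvent, going from the gas phase to a conductor-like polarizable continuum model of toluene at B3LYP-D3(BJ)/def2-SVP, in electronic energy, moves the barrier, counted from the reactant at its lowest located minimum, by 0.8 kcal/mol, which counts as about the same. Across the methods, the barrier in electronic energy above the reactant at its lowest located minimum in the gas phase, always with the saddle point and the minima on both sides as optimised at B3LYP-D3(BJ)/def2-SVP, comes to 29.2 kcal/mol at B3LYP-D3(BJ)/def2-SVP, 38.6 kcal/mol at M06-2X/6-31G(d), 37.1 kcal/mol at M06-2X/def2-TZVP, 34.1 kcal/mol at ωB97X-D/6-311+G(d,p) and 36.7 kcal/mol at ωB97X-D/def2-SVP. The blind forecast of 31.0 kcal/mol for the barrier in electronic energy above the reactant at its lowest located minimum at ωB97X-D/def2-SVP//B3LYP-D3(BJ)/def2-SVP in the gas phase was 5.7 kcal/mol too low.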